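In the reaction as drawn, `N#CC[N:2]=[N+:4]=[N-:3].COc1cccc([C:6]#[CH:1])c1>>COc1cccc(-[c:6]2[n:2](CC#N)[n:4][n:3][cH:1]2)c1`, the azide `N#CC[N:2]=[N+:4]=[N-:3]` carries a cyanomethyl group on N2, and the terminal alkyne `[CH:1]#[C:6]c1cccc(OC)c1` carries its aryl ring on C6, while C1 bears a hydrogen. N2 forms a new bond to C6 and N3 forms a new bond to C1, which places the cyanomethyl group and the aryl ring on neighbouring atoms of the triazole `COc1cccc(-[c:6]2[cH:1][n:3][n:4][n:2]2CC#N)c1`. In the second member the 3-methoxyphenyl group gives way to pentafluorophenyl, in `[CH:1]#[C:6]c1c(F)c(F)c(F)c(F)c1F`, and the azide stays the same. The change sits directly on C6, an atom that forms a new bond, and one atom away from C1, the other end of the triple bond.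

From these structures the forecaster reasoned that the pentafluorophenyl ring would pull electron density out of the triple bond. That pull should make C1 a stronger target for N3, which the forecaster mistook for the nucleophilic end (in an azide that is the substituted nitrogen, here N2), and the fluorinated ring should take up negative charge building on C6. The ortho fluorines were expected to add some repulsion, but that repulsion should offset the electronic gain in part and should not overturn it. The forecaster concluded that the pentafluorophenyl member would have the lower barrier, and it guessed a definite gap between the two members.

Unless the sentence names something else, read every energy as electronic energy at ωB97M-V/def2-TZVP on geometries from B3LYP-D3(BJ)/def2-SVP in the gas phase and every barrier as measured from the separated molecules. The blind forecast that the pentafluorophenyl member would have the lower barrier does not hold: the barrier in electronic energy above the separated molecules at ωB97M-V/def2-TZVP//B3LYP-D3(BJ)/def2-SVP in the gas phase for the pentafluorophenyl member, 17.9 kcal/mol, is higher than that for the 3-methoxyphenyl member, 16.3 kcal/mol. On the size of the effect, the blind forecast of 2.5 kcal/mol for the gap by which the pentafluorophenyl member would lie below the other, both barriers taken in electronic energy above the separated molecules at ωB97M-V/def2-TZVP//B3LYP-D3(BJ)/def2-SVP in the gas phase, came out 4.1 kcal/mol too large. In the calculation, the barrier in electronic energy above the separated molecules at ωB97M-V/def2-TZVP//B3LYP-D3(BJ)/def2-SVP in the gas phase of the 3-methoxyphenyl member lies 1.6 kcal/mol below that of the pentafluorophenyl member.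

The transition states come next. Charges are IAO charges and bond orders are Wiberg bond orders in the IAO basis, at B3LYP-D3(BJ)/def2-SVP. The transition state is early in both members. The varied ring stands on C6, and the bond to ask about is N2-C6. The two members are about the same in the N2-C6 distance, the charge on N2, the charge on N3 and the charge on C6, all at the transition state. The other forming bond is N3-C1, at the opposite end of the triple bond from the ring, and here N3-C1 at the transition state of the pentafluorophenyl member, 2.07 Å, is shorter than that bond at the transition state of the 3-methoxyphenyl member, 2.11 Å. Within each member, N2-C6 at the transition state of the 3-methoxyphenyl member, 2.28 Å, is longer than N3-C1, 2.11 Å, and N2-C6 at the transition state of the pentafluorophenyl member, 2.30 Å, is longer than N3-C1, 2.07 Å. At C1, the carbon that meets N3, the charge on C1 at the transition state of the pentafluorophenyl member, -0.18 e, is more positive than that at the transition state of the 3-methoxyphenyl member, -0.21 e. The step ends at the two triazoles, where the reaction energy in electronic energy between the separate, relaxed molecules of the two sides at ωB97M-V/def2-TZVP//B3LYP-D3(BJ)/def2-SVP in the gas phase for the 3-methoxyphenyl member, -75.1 kcal/mol, is lower than that for the pentafluorophenyl member, -73.4 kcal/mol. Back at the barriers, the barrier in electronic energy above the separated molecules at B3LYP-D3(BJ)/def2-SVP in the gas phase for the 3-methoxyphenyl member, 9.7 kcal/mol, is lower than that for the pentafluorophenyl member, 11.1 kcal/mol.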